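The forecaster thought first of the driving force in the step drawn here. Written out with labels on the reacting atoms, the step is `CC(=O)[C:8]#[N+:9][N-:2]C.C[C:5]#[C:3]C=O>>CC(=O)[c:8]1[n:9][n:2](C)[c:3](C=O)[c:5]1C`. The step drawn here, read from left to right, is a 1,3-dipolar cycloaddition of a nitrile imine to an alkyne. Partner A is `C[N-:2][N+:9]#[C:8]C(C)=O`, which bears N2, C8 and N9, and partner B is `C[C:5]#[C:3]C=O`, which bears C3 and C5. In partner A, C8 bears the acetyl group and is triple-bonded to N9, which carries the formal positive charge. N2 carries the formal negative charge and a methyl group. In partner B, a triple bond joins C3, which bears the aldehyde group, to C5, which bears a methyl group. The new bonds are C8-C5 and N2-C3. The product, `CC(=O)c1nn(C)c(C=O)c1C`, contains a five-membered ring.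

The forecaster reasoned that trading two pi bonds for two new single bonds should release a large amount of energy. The forecaster concluded that the transition state should therefore lie well before the product geometry, with both forming bonds still long. It judged that such a geometry should count as an early transition state.

The forecaster then turned to the difference between the two forming bonds. The forecaster argued that the aldehyde group on C3 should draw electron density away and make the remote carbon C5 the electrophilic end of partner B. To the forecaster, C8 was the nucleophilic end of partner A. The forecaster reasoned that the acetyl group should temper that character only somewhat. The strongest frontier interaction was therefore expected to join C8 to C5, and the forecaster expected that bond to be clearly shorter than N2-C3 at the transition state. The forecaster thought the methyl group on C5 might stretch C8-C5 slightly, but it expected the order of the two lengths to stay the same.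

The barrier was thought to depend on several opposing influences. The forecaster reasoned that partner A should be a reactive dipole and that the aldehyde group should activate partner B. It argued that the acetyl group should reduce the donor ability of partner A. The forecaster assumed that the methyl group on C5 should add to the cost of forming C8-C5. It judged that these influences should offset one another in the barrier above the complex of the two partners.

What does the path look like in the calculation? The path has a single stage. The saddle point has a single imaginary frequency of 324i cm-1, and of the stretching of the two forming bonds in the imaginary mode, C8-C5 makes up 85%.

How far apart do the reacting atoms stand at this point? The optimised structure has C8-C5 at 2.21 Å at the transition state. The forecast of 2.25 Å for C8-C5 came out 0.04 Å too long, which counts as a hit. Across the other side of the closing ring, the computed geometry has N2-C3 at 2.59 Å. The forecast of 2.65 Å for N2-C3 came out 0.06 Å too long, which counts as a hit. The finished ring of the product has C8-C5 at 1.42 Å at the product end of the path and N2-C3 at 1.38 Å.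

How far have the bonds come at the saddle point? Here, by bond order is meant the Wiberg bond order in the IAO basis, by charge the IAO charge, at B3LYP-D3(BJ)/def2-SVP. The structure carries C8-C5 with a bond order of 0.27 at the transition state and N2-C3 with a bond order of 0.12. Inside the two partners, the calculation has C8-N9 with a bond order of 1.96 and C5-C3 with a bond order of 2.48. C8-C5 stands at 21% of its change in bond order, and N2-C3 stands at 10% of its change in bond order. The two forming bonds have made 15% of their change in bond order on average. Along the path C8-C5 changes before N2-C3. The blind forecast that the transition state would be early holds: the transition state is early.

Which way does charge move on the way up? Partner A has given up 0.11 e of charge at the transition state, and partner B has taken up 0.11 e of charge at the transition state. For the frontier orbitals, the gap from the HOMO of partner A to the LUMO of partner B at B3LYP-D3(BJ)/def2-SVP, 4.7 eV, is smaller than the gap from the HOMO of partner B to the LUMO of partner A at B3LYP-D3(BJ)/def2-SVP, 5.8 eV.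

What remains is the energy of the step. In what comes now, energies are given in electronic energy at B3LYP-D3(BJ)/def2-TZVP//B3LYP-D3(BJ)/def2-SVP in the gas phase and a barrier is counted from the complex of the two partners, unless something else is named. What does it cost to bend the two partners into shape? The electronic distortion energy of partner A at B3LYP-D3(BJ)/def2-SVP in the gas phase, 10.9 kcal/mol, is larger than that of partner B, 6.2 kcal/mol. Set against this distortion stands an electronic interaction energy of -18.3 kcal/mol between the two distorted partners at the transition state at B3LYP-D3(BJ)/def2-SVP in the gas phase. The whole path, from one minimum to the other, comes to a reaction energy of -100.5 kcal/mol in electronic energy between the minima at the two ends of the path at B3LYP-D3(BJ)/def2-TZVP//B3LYP-D3(BJ)/def2-SVP in the gas phase.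

How high is the climb from the complex? Level after level on the same structures (the saddle point and the minima on both sides, from B3LYP-D3(BJ)/def2-SVP), the barrier in electronic energy above the complex of the two partners in the gas phase reads 8.7 kcal/mol at B3LYP-D3(BJ)/def2-SVP, 9.8 kcal/mol at ωB97M-V/def2-TZVP, 10.7 kcal/mol at ωB97X-D/6-311+G(d,p), 11.4 kcal/mol at ωB97X-D/def2-TZVP and 9.1 kcal/mol at B3LYP-D3(BJ)/def2-TZVP. The blind forecast of 12.0 kcal/mol for the barrier in electronic energy above the complex of the two partners at B3LYP-D3(BJ)/def2-TZVP//B3LYP-D3(BJ)/def2-SVP in the gas phase came out 2.9 kcal/mol too high. For steps of this kind the more reliable ωB97M-V/def2-TZVP puts the reaction energy about 10 kcal/mol lower than B3LYP-D3(BJ)/def2-TZVP does, which would make it about -110 kcal/mol for this step.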